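Two partners, and I read them as drawn. `[S-:8][N+:4]#[C:7]c1ccc(Cl)cc1` has S8 on N4 and N4 on C7, and C7 carries the chlorophenyl ring. The alkene partner is `[CH2:3]=[CH:6]SC` in one member and `[CH2:3]=[CH:6]OC` in the other. C3 is its bare methylene end. C6 carries the group that varies: methylthio in one member, methoxy in the other. The change sits directly on an atom that gains a bond. Two bonds form: C7-C3 and S8-C6. C3-C6 drops to a single bond. C7-N4 drops to a double bond. The products, `CS[C@H]1CC(c2ccc(Cl)cc2)=NS1` and `CO[C@H]1CC(c2ccc(Cl)cc2)=NS1`, each hold a ring of five atoms.

What would the group do? The forecaster reasoned that C3 would be the nucleophilic end and would bond to C7. It reasoned that C6 would take on positive character in the transition state. The forecaster thought the compact oxygen lone pair would overlap well with the alkene and would polarize it strongly toward C3. The forecaster thought the diffuse sulfur lone pair would overlap less well and would give C6 weaker support. It also expected lone-pair repulsion as the two sulfur atoms met at C6. It expected the higher-lying sulfur lone pair to offset part of this. The forecaster concluded that the methoxy member would have the lower barrier. It also guessed the size of that gap.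

What follows is electronic energy at ωB97M-V/def2-TZVP on geometries from B3LYP-D3(BJ)/def2-SVP in the gas phase wherever nothing else is named, with each barrier counted from the separated molecules. The blind forecast that the methoxy member would have the lower barrier does not hold: the barrier in electronic energy above the separated molecules at ωB97M-V/def2-TZVP//B3LYP-D3(BJ)/def2-SVP in the gas phase for the methoxy member, 8.9 kcal/mol, is higher than that for the methylthio member, 7.2 kcal/mol. On size, the blind forecast of 1.5 kcal/mol for the gap by which the methoxy member would lie below the other, both barriers taken in electronic energy above the separated molecules at ωB97M-V/def2-TZVP//B3LYP-D3(BJ)/def2-SVP in the gas phase, came out 3.2 kcal/mol too large.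

I fix the difference once more. From one member to the other, the barrier in electronic energy above the separated molecules at ωB97M-V/def2-TZVP//B3LYP-D3(BJ)/def2-SVP in the gas phase of the methoxy member lies 1.7 kcal/mol above that of the methylthio member. I check the level of the geometries too. The barrier in electronic energy above the separated molecules at B3LYP-D3(BJ)/def2-SVP in the gas phase for the methoxy member, 3.6 kcal/mol, is higher than that for the methylthio member, 1.3 kcal/mol.

Now the transition states. Bond orders are Wiberg bond orders in the IAO basis and charges are IAO charges, at B3LYP-D3(BJ)/def2-SVP. The new bonds come up now: S8-C6 on the carbon that carries the group, then C7-C3. Here the two members are about the same in the C7-C3 distance, the S8-C6 distance and the charge on C7, all at the transition state. The transition state is early in both members.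

Where does the step end? The reaction energy in electronic energy between the separate, relaxed molecules of the two sides at ωB97M-V/def2-TZVP//B3LYP-D3(BJ)/def2-SVP in the gas phase for the methoxy member, -51.2 kcal/mol, is higher than that for the methylthio member, -54.1 kcal/mol.

I turn to the atoms themselves. C6 bears the group. I start there. The charge on C6 at the transition state of the methylthio member, -0.23 e, is more negative than that at the transition state of the methoxy member, 0.10 e. S8 is the atom that bonds to it. At that atom, the charge on S8 at the transition state of the methoxy member, -0.06 e, is more negative than that at the transition state of the methylthio member, -0.03 e. That leaves C3, the methylene end. The charge on C3 at the transition state of the methoxy member, -0.37 e, is more negative than that at the transition state of the methylthio member, -0.33 e.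

Does the charge on C3 go along with the barrier here?

In this pair the lower barrier in electronic energy above the separated molecules at ωB97M-V/def2-TZVP//B3LYP-D3(BJ)/def2-SVP in the gas phase goes with the less negative charge on C3 at the transition state.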